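The bonds to be made and broken are read off the labelled reaction `COC(=O)c1ccc([C:3]#[C:7][CH2:6][O:5][S@@:2](C)=O)cc1>>COC(=O)c1ccc([C:3](=[C:7]=[CH2:6])[S@:2](C)(=O)=[O:5])cc1`. The step drawn here, read from left to right, is a [2,3] rearrangement of a propargyl sulfinate to an allenyl sulfone. A new bond C3-S2 forms and C6-O5 breaks. The reactant is a methyl benzoate that carries, para to the ester group, a propargyl chain attached through C3, the alkyne carbon bonded to the aromatic ring. C3 is triple-bonded to C7, and C7 is singly bonded to the methylene carbon C6. C6 bears O5, and O5 is singly bonded to S2. Besides O5, the sulfur atom S2 carries a methyl group and a doubly bonded oxygen atom, and it is drawn with a defined configuration. At the saddle point the reacting atoms S2, O5, C6, C7 and C3 form a ring of five atoms. In the product, C3 bears the aromatic ring and S2. C3-C7, a triple bond as drawn in the reactant, is a double bond in the product, and C7-C6 rises to a double bond. The three carbons C3, C7 and C6 make up an allene, with C6 as its methylene end, bonded to C7 alone. O5-S2 rises to a double bond, and S2 carries two doubly bonded oxygen atoms, the methyl group and C3, which makes it the sulfur atom of a sulfone. The zero of every barrier is the reactant at its lowest located minimum; the barriers told here are electronic energies, all at B3LYP-D3(BJ)/def2-SVP; the geometries are those optimised in the gas phase, and a solvent model enters by single-point energies on them. For this step the calculation gives a barrier of 33.5 kcal/mol in the gas phase and of 31.9 kcal/mol in a conductor-like polarizable continuum model of toluene, a shift of -1.6 kcal/mol with the change of medium. Looking at all 79 counted steps of this class, a median shift of -1.0 kcal/mol is found, and a span of -1.6 kcal/mol to -0.7 kcal/mol for eight of ten; this step, itself counted, lies at the lower edge of that span. As for a further step of this class, the barrier in the conductor-like model of toluene is estimated as the one in the gas phase less 1.0 kcal/mol; the margin on that is 0.6 kcal/mol (so far does the span reach from its median); that margin is on the change of medium alone; with 0.6 kcal/mol of margin on 1.0 kcal/mol, eight cases of ten share the sign of the shift, while its size runs from -1.6 kcal/mol to -0.7 kcal/mol. With this step's own numbers the rule reads 33.5 kcal/mol less 1.0 kcal/mol, or 32.5 kcal/mol; computed in the conductor-like model of toluene, the barrier is 31.9 kcal/mol; the two lie 0.6 kcal/mol apart, inside the margin; the barrier in the gas phase, left as it is, lies 1.6 kcal/mol from the value computed in the conductor-like model of toluene. A basis as small as def2-SVP describes oxidised sulfur poorly. This step's gas-phase barrier is better taken from ωB97M-V/def2-TZVP, which on the same geometries gives 27.7 kcal/mol.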